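What becomes of the barrier of this step between two kinds of calculation, and what can I carry from it to a next step of the same sort?

Read the groups off the drawing to begin with: `C[CH:9]=[O:6].C/[N:2]=[CH:1]/C>>C[N:2]1[CH:9](C)[O:6][CH:1]1C`. The steps classed with this one are steps that start from two molecules, taken from a public data set and computed anew; they share one pattern of bonds with it: a carbon-nitrogen bond forms, a carbon-oxygen bond forms, a carbon-nitrogen double bond becomes a single bond and a carbon-oxygen double bond becomes a single bond. The sorting looks at the changing bonds and at which of them share an atom, at nothing beyond in the molecules; the members hold up to 9 non-hydrogen atoms.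

One partner, `C[CH:9]=[O:6]`, is acetaldehyde: its carbonyl carbon C9 bears a methyl group and a hydrogen and is double-bonded to O6, and O6 carries nothing else. The other, `C/[N:2]=[CH:1]/C`, is an imine: C1 bears a methyl group and a hydrogen and is double-bonded to N2, and N2 carries a methyl group of its own. Neither partner holds a charge as drawn, and neither holds a ring. Two bonds form, each joining an atom of one double bond to an atom of the other: N2-C9 joins the imine nitrogen to the carbonyl carbon, and C1-O6 joins the imine carbon to the carbonyl oxygen. In the same step C9-O6 drops to a single bond and C1-N2 drops to a single bond. At the saddle point the reacting atoms form a ring of four atoms. The product, `C[N:2]1[CH:9](C)[O:6][CH:1]1C`, has a new four-membered ring: O6 now bears C9 and C1, and N2 bears C9, C1 and its methyl group.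

Electronic energies in the gas phase, barriers from the separated molecules; both levels on geometries from B3LYP-D3(BJ)/def2-SVP. The barrier of this step: 46.1 kcal/mol at B3LYP/def2-SVP; 40.7 kcal/mol at B3LYP-D3(BJ)/def2-SVP; the move, -5.4 kcal/mol. Of its class 88 steps are computed alike: for them that move has a median of -4.7 kcal/mol, and eight of ten lie between -5.9 kcal/mol and -3.9 kcal/mol: this step lies inside that span. What carries over to a next step computed alike is the barrier at B3LYP/def2-SVP plus the class's median, with an allowance of 1.2 kcal/mol, as an estimate of the barrier at B3LYP-D3(BJ)/def2-SVP: the sum lay that near in eight of ten or more of the steps counted. With nothing added this step's barriers at B3LYP/def2-SVP and at B3LYP-D3(BJ)/def2-SVP lie 5.4 kcal/mol apart; the sum with the median, 41.4 kcal/mol, is 0.7 kcal/mol off, within the allowance. This step is one of the 88 steps counted.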